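A forecaster working from the structures alone could see the drawn reactant and product, the bonds that change, the level and the medium. It could see no computed energy, length, bond order or charge. The step as drawn is `CC[C:6](=O)[N:2](C)/[CH:1]=[N:8]/C1CCC1>>CC[C:6](=O)[N:8](C1CCC1)/[CH:1]=[N:2]/C`. The step drawn here, read from left to right, is a 1,3-shift of an acyl group between the two nitrogens of an amidine.

The drawing can be read atom by atom. In the reactant the acyl carbon C6 is bonded to N2, which also carries the methyl group. C1 bears one hydrogen and is doubly bonded to N8, which carries the cyclobutyl group. In the product the acyl group stands on N8 and the double bond from C1 goes to N2. C6-N8 forms and C6-N2 breaks, while N2-C1 rises to a double bond and C1-N8 drops to a single bond.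

From these structures the forecaster pictured a cyclic arrangement in which C6, N2, C1 and N8 are all bonded at once. It pictured C6 held between both nitrogens at partial-bond distances. The forecaster reasoned that the lone pair on N8 would attack C6 as C6-N2 lengthened. It reasoned that the carbonyl oxygen would accept electron density during this addition-like motion. It also judged that the cyclic geometry would add to the barrier. The forecaster argued that the two nitrogens would be electronically very similar because methyl and cyclobutyl are both simple alkyl groups. It concluded that the transition state would be nearly symmetric and would stand in a central position on the path.

The energy of the step comes next. Unless something else is named, barriers are counted from the reactant at its lowest located minimum and given in electronic energy, in the gas phase, at B3LYP-D3(BJ)/def2-SVP. The overall balance of the step is a reaction energy that comes to 2.8 kcal/mol between the reactant and the product, each at its lowest located minimum, in electronic energy at B3LYP-D3(BJ)/def2-SVP in the gas phase. In the calculation the step faces a barrier that comes to 40.3 kcal/mol above the reactant at its lowest located minimum, in electronic energy at B3LYP-D3(BJ)/def2-SVP in the gas phase. The blind forecast of 28.0 kcal/mol for the barrier in electronic energy above the reactant at its lowest located minimum at B3LYP-D3(BJ)/def2-SVP in the gas phase was 12.3 kcal/mol too low.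

The geometry starts from the two ends of the path. The path opens with C6-N2 measuring 1.41 Å at the reactant end of the path, and its other end has C6-N8 measuring 1.41 Å at the product end of the path. The optimised saddle point has C6-N8 measuring 1.79 Å at the transition state; the forecast of 2.02 Å for C6-N8 was 0.23 Å too long. Its other partial bond appears with C6-N2 measuring 1.71 Å; the forecast of 1.95 Å for C6-N2 was 0.24 Å too long. C6-N2 at the transition state, 1.71 Å, is shorter than C6-N8, 1.79 Å. This structure carries a single imaginary frequency of 303i cm-1. Of the stretching of the two forming and breaking bonds in the imaginary mode, C6-N8 makes up 56%.

The electronic description of the saddle point needs one definition. By bond order is meant the Wiberg bond order in the IAO basis, by charge the IAO charge. The two bonds at C6 show a bond order of 0.53 for C6-N8 at the transition state and a bond order of 0.61 for C6-N2. The amidine core has a bond order of 1.44 for N2-C1 and a bond order of 1.47 for C1-N8. The charges come in pairs, beginning at the acyl carbon with C6 with a charge of 0.42 e at the reactant end of the path and C6 with a charge of 0.44 e at the transition state. The next pair is N2 with a charge of -0.16 e at the reactant end of the path and N2 with a charge of -0.22 e at the transition state. The third pair is N8 with a charge of -0.33 e at the reactant end of the path and N8 with a charge of -0.25 e at the transition state.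

The remaining question is the position of the saddle point along the path. C6-N8 has covered 47% of the way to its product bond order, and C6-N2 has covered 45% of the way to its product bond order. The two forming and breaking bonds have made 46% of their change in bond order on average. The computed structure also has a synchronicity of 0.98 at the transition state. The blind forecast that the transition state would be central holds: this is a central transition state.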